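Question: in `C[c:9]1[n:3][n:7][n:6](-c2cccc(-c3ccc(Cl)cc3)c2)[n:2]1>>C[C:9]#[N+:2][N-:6]c1cccc(-c2ccc(Cl)cc2)c1.[N:3]#[N:7]`, what has to break and what has to gain order among C9-N3, N6-N7, C9-N2 and N7-N3, and what sits at the reacting atoms?

The step drawn here, read from left to right, is a loss of dinitrogen from a 2,5-disubstituted tetrazole to a nitrile imine.

C9-N3 breaks and N6-N7 breaks: these are the two bonds that have to go, and each is a bond of the ring. C9-N2 and N7-N3 remain as connections and gain bond order. No pair of atoms that stands apart in the reactant ends up bonded.

The reactant `C[c:9]1[n:3][n:7][n:6](-c2cccc(-c3ccc(Cl)cc3)c2)[n:2]1` is a tetrazole, a five-membered ring of one carbon and four nitrogens. Going round the ring from the carbon gives C9, N3, N7, N6 and N2, with N2 the ring neighbour of C9 as well as of N6. C9 bears a methyl group. N6 bears an aryl group: a phenyl ring attached to N6 through one of its carbons, with a second phenyl ring at the meta position to that attachment. This second ring carries a chlorine para to the link between the two phenyl rings. N3, N7 and N2 bear no substituent, and N2 stands between the two substituted ring atoms.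

N3 and N7 are neighbours, so the two breaking bonds divide the ring into a two-atom unit and a three-atom chain. The two-atom unit is dinitrogen, `[N:3]#[N:7]`, with N7-N3 drawn as a triple bond. The chain is the nitrile imine `C[C:9]#[N+:2][N-:6]c1cccc(-c2ccc(Cl)cc2)c1`, with C9-N2 drawn as a triple bond, a formal positive charge on N2 and a formal negative charge on N6.

Both barriers count from the reactant at its lowest located minimum, at B3LYP-D3(BJ)/def2-SVP in the gas phase, with geometries and harmonic frequencies of that level; in this class one molecule passes through the saddle point. Zero-point energy is what a molecule's vibrations keep at absolute zero; a barrier takes in its change from starting point to saddle point. In electronic energy 39.1 kcal/mol, with zero-point energy 35.5 kcal/mol: this reaction's correction comes to -3.6 kcal/mol. Over 197 counted reactions of the class: a median of -3.7 kcal/mol, -3.9 kcal/mol to -3.6 kcal/mol for four in five. What to try on a further reaction of the class: take off 3.7 kcal/mol, allow a margin of 0.2 kcal/mol; at least four cases in five stayed inside that. 39.1 kcal/mol less 3.7 kcal/mol leaves 35.4 kcal/mol; computed: 35.5 kcal/mol; the gap, 0.1 kcal/mol, lies inside the margin.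

How often such an estimate holds was counted on some computed cases of the class; for further cases it may hold less often.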